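What happens, bond by bond and in energy, in the step `C1C[N+:3]([O-:8])=[CH:2]C1.CC[N:1]=[C:4]=[S:6]>>CC/[N:1]=[C:4]1\[O:8][N:3]2CCC[C@@H:2]2[S:6]1`, where partner A is `[O-:8][N+:3]1=[CH:2]CCC1`, which bears C2, N3 and O8, and partner B is `CC[N:1]=[C:4]=[S:6]`, which bears N1, C4 and S6?

The frontier orbitals open the answer. Partner A has the HOMO of partner A at -5.8 eV at B3LYP-D3(BJ)/def2-SVP and the LUMO of partner A at -0.4 eV at B3LYP-D3(BJ)/def2-SVP. Partner B has the HOMO of partner B at -6.5 eV at B3LYP-D3(BJ)/def2-SVP and the LUMO of partner B at -0.1 eV at B3LYP-D3(BJ)/def2-SVP. Which pairing of a filled with an empty orbital has the narrower gap? The gap from the HOMO of partner A to the LUMO of partner B at B3LYP-D3(BJ)/def2-SVP, 5.7 eV, is smaller than the gap from the HOMO of partner B to the LUMO of partner A at B3LYP-D3(BJ)/def2-SVP, 6.1 eV.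

As drawn, from left to right, this step is a 1,3-dipolar cycloaddition of a nitrone to an isothiocyanate. This way round at the carbon-sulfur double bond is one of several ways in which these two partners could add: at either double bond of the isothiocyanate group, and either way round at each; calculation alone does not settle which way such partners take in an experiment.

Now the structures. Partner A is a ring of five atoms in which N3 carries the formal positive charge, O8 carries the negative charge, and N3 is double-bonded to C2. In partner B, an ethyl group sits on N1, and C4 stands between N1 and S6 with a double bond to each. Two bonds form, C2-S6 and O8-C4, and they close a new ring through C4, O8, N3, C2 and S6. C2-N3 drops to a single bond, and S6-C4 drops to a single bond. Does the path pass through an intermediate? How far has each bond come at the saddle point? Which partner gives up electrons there?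

In the calculation, the path has a single stage. The optimised saddle point has a single imaginary frequency of 409i cm-1 and shows lengths of 2.52 Å for C2-S6 and 1.78 Å for O8-C4 at the transition state.

Bond orders are Wiberg bond orders in the IAO basis and charges are IAO charges, at B3LYP-D3(BJ)/def2-SVP. The two new bonds stand at a C2-S6 bond order of 0.35 at the transition state and an O8-C4 bond order of 0.51, while the two drawn double bonds of the ring closure stand at a C2-N3 bond order of 1.42 and an S6-C4 bond order of 1.38. The two forming bonds have made 44% of their change in bond order on average, and the structure has a synchronicity of 0.84 at the transition state. The saddle point is central. As for the electrons, partner A has given up 0.18 e of charge at the transition state, and partner B has taken up 0.18 e of charge at the transition state.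

How high is the barrier? Energies are given in electronic energy at ωB97M-V/def2-TZVP//B3LYP-D3(BJ)/def2-SVP in the gas phase and a barrier is counted from the separated molecules, unless something else is named. The calculation gives a 7.3 kcal/mol barrier at ωB97M-V/def2-TZVP//B3LYP-D3(BJ)/def2-SVP in the gas phase, in electronic energy, above the separated molecules.

What does it cost to bend each partner into shape? The electronic distortion energy of partner A at B3LYP-D3(BJ)/def2-SVP in the gas phase, 13.4 kcal/mol, is smaller than that of partner B, 23.2 kcal/mol. Against this cost stands an electronic interaction energy of -30.7 kcal/mol between the two distorted partners at the transition state at B3LYP-D3(BJ)/def2-SVP in the gas phase.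

Where does the step end? The product lies at a -19.3 kcal/mol reaction energy at ωB97M-V/def2-TZVP//B3LYP-D3(BJ)/def2-SVP in the gas phase, in electronic energy, between the separate, relaxed molecules of the two sides.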